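`FC(F)[C:1]#[N+:3][S-:8].C/[N:7]=[CH:5]/CC(F)(F)F`

What has to be made and broken among C1, N3 and S8 on one partner and C5 and N7 on the other? The step as drawn is `FC(F)[C:1]#[N+:3][S-:8].C/[N:7]=[CH:5]/CC(F)(F)F>>C[N:7]1[S:8][N:3]=[C:1](C(F)F)[C@H:5]1CC(F)(F)F`.

As drawn, from left to right, this step is a 1,3-dipolar cycloaddition of a nitrile sulfide to an imine. This way round is one of two ways in which these two partners could add; calculation alone does not settle which way such partners take in an experiment.

The nitrile sulfide `FC(F)[C:1]#[N+:3][S-:8]` is a chain of C1, N3 and S8, with a triple bond C1-N3, a formal plus charge on N3 and a formal minus charge on S8. C1 carries a difluoromethyl group. The imine `C/[N:7]=[CH:5]/CC(F)(F)F` has a double bond C5-N7. N7 carries a methyl group, and C5 carries one hydrogen and a trifluoroethyl group. The product `C[N:7]1[S:8][N:3]=[C:1](C(F)F)[C@H:5]1CC(F)(F)F` is one neutral molecule built on a five-membered ring of two carbons, two nitrogens and one sulfur. C1-C5 is a new bond, and S8-N7 is a new bond. No bond is lost outright on the way across. C5-N7 drops to a single bond, and C1-N3, triple on the left, is drawn double on the right. The formal charges on N3 and S8 are gone from the drawing. N7 now has three neighbours: its methyl carbon, S8 and C5. C5 has four different neighbours: C1, N7, its hydrogen and the methylene carbon of the trifluoroethyl group. The product is drawn as one stereoisomer at that centre.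

The geometries come from B3LYP-D3(BJ)/def2-SVP and stay the same at both levels; a reaction energy is the difference between the separate, relaxed molecules of the two sides; the comparison is of electronic energies in the gas phase. The reaction energy of this step is -40.7 kcal/mol at M06-2X/def2-TZVP, -46.0 kcal/mol at ωB97M-V/def2-TZVP; the shift is -5.3 kcal/mol. In this class, with 69 steps counted, the same change of level shifts the reaction energy by -4.5 kcal/mol in the median, by -5.3 kcal/mol to -3.7 kcal/mol in eight of ten; this step, not one of those counted, lies at the lower end of that span. On a further step of the class, the estimate of the reaction energy at ωB97M-V/def2-TZVP is the value at M06-2X/def2-TZVP less 4.5 kcal/mol, usually to within 0.8 kcal/mol, as far as that span reaches from the median; it is the shift's spread that the margin measures: how near either level comes to the true value is another matter. For this step the rule yields -40.7 kcal/mol less 4.5 kcal/mol, that is -45.2 kcal/mol; the calculation at ωB97M-V/def2-TZVP has -46.0 kcal/mol; the two values lie 0.8 kcal/mol apart, inside the margin.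

How often such an estimate holds was counted on some computed cases of the class; for further cases it may hold less often.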